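`C[C:7]#[N+:1][N-:6]/[C:3](C)=[N:4]/c1cc(F)cc(F)c1`

Methyl groups sit on C7 and on C3, and a difluorophenyl ring with fluorine at both meta positions sits on N4, in the step drawn as `C[C:7]#[N+:1][N-:6]/[C:3](C)=[N:4]/c1cc(F)cc(F)c1>>C[c:7]1[n:1][n:6][c:3](C)[n:4]1-c1cc(F)cc(F)c1`. As drawn, from left to right, this step is a ring closure of an N-imidoyl nitrile imine to a 4H-1,2,4-triazole. The reacting atoms make up an open chain in the sequence C7, N1, N6, C3, N4. C7 carries a triple bond to N1, and N1 bears the formal positive charge. N6 bears the formal negative charge and a single bond to C3. C3 carries a double bond to N4. The two ends of this chain, C7 and N4, are the atoms that join. C7-N4 forms as the one new bond of the step. C7-N1 drops to a double bond, N6-C3 rises to a double bond, and C3-N4 drops to a single bond. The product is a neutral five-membered ring of three nitrogen and two carbon atoms, and neither formal charge remains. N4 now bears three substituents, C7, C3 and the difluorophenyl ring, and stands between the two carbons that carry the methyl groups. N1 and N6, the ring's neighbouring pair of nitrogen atoms, bear no substituent. The geometries come from B3LYP-D3(BJ)/def2-SVP; the barriers, electronic energies in the gas phase, count from the reactant at its lowest located minimum. Between B3LYP/def2-SVP and B3LYP-D3(BJ)/def2-SVP this step's barrier moves by -1.3 kcal/mol: from 6.7 kcal/mol to 5.4 kcal/mol. Among the 65 steps of its class computed alike the median move is -1.5 kcal/mol; between -1.7 kcal/mol and -1.1 kcal/mol lie eight of ten: this step lies inside that span. The B3LYP-D3(BJ)/def2-SVP barrier of a next step computed alike is estimated from its B3LYP/def2-SVP barrier by adding the class's median, and 0.4 kcal/mol is the allowance: eight of ten or more of the counted steps lay inside. This step's own barriers, 6.7 kcal/mol at B3LYP/def2-SVP and 5.4 kcal/mol at B3LYP-D3(BJ)/def2-SVP, differ by 1.3 kcal/mol; the sum with the median is 5.2 kcal/mol, 0.2 kcal/mol the distance left: within the allowance. The 65 steps counted include this step.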